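Question: for the cycloaddition `Br[c:8]1[cH:1][cH:2]o[cH:6]1.C[C:9]([N+](=O)[O-])=[CH2:3]>>C[C@@:9]1([N+](=O)[O-])[C@@H:6]2O[C@@H:2]([CH:1]=[C:8]2Br)[CH2:3]1`, what does the barrier come to at each of three levels of theory on one set of optimised geometries?

Answer. Start with the groups on the reacting atoms. In `Br[c:8]1[cH:1][cH:2]o[cH:6]1`, a five-membered ring with one oxygen, C2 and C6 are the two carbons next to that oxygen, and each bears a hydrogen. C8, next to C6, bears the bromine; C1, next to C2, bears a hydrogen. In `C[C:9]([N+](=O)[O-])=[CH2:3]`, C9 bears both the methyl group and the nitro group, while C3 is an unsubstituted methylene end.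

The product `C[C@@:9]1([N+](=O)[O-])[C@@H:6]2O[C@@H:2]([CH:1]=[C:8]2Br)[CH2:3]1` tells which bonds change. C2-C3 forms and C6-C9 forms, so the substituted carbon C9 ends up beside the ring carbon whose neighbour holds the bromine. C2-C1 drops to a single bond, C8-C6 drops to a single bond and C3-C9 drops to a single bond. C1-C8 rises to a double bond. The oxygen stays bonded to C2 and C6 and becomes the bridge of the bicyclic product. At the saddle point the reacting atoms form a ring of six atoms, and the approach is exo.

The saddle point and the minima on both sides were optimised at B3LYP-D3(BJ)/def2-SVP; the two other levels are single points on those geometries. Two things are open. By how much does the barrier differ on going from the geometry's own level to each of the others? And what are the barriers themselves?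

The convention comes before any energy: the level is B3LYP-D3(BJ)/def2-SVP in the gas phase and the energies are given in electronic energy, unless something else is named; a barrier is counted from the separated molecules.

The shifts are taken in turn. For the level that shares the functional's name with the geometry's own, going from B3LYP-D3(BJ)/def2-SVP to B3LYP/6-31G(d)//B3LYP-D3(BJ)/def2-SVP, in electronic energy in the gas phase, raises the barrier, counted from the separated molecules, by 9.0 kcal/mol (this shift includes the effect of dropping the dispersion correction). For the remaining level, going from B3LYP-D3(BJ)/def2-SVP to M06-2X/def2-TZVP//B3LYP-D3(BJ)/def2-SVP, in electronic energy in the gas phase, raises the barrier, counted from the separated molecules, by 4.2 kcal/mol.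

As for the barriers, in the same order of levels, on the geometries optimised at B3LYP-D3(BJ)/def2-SVP, the saddle point's and those of the minima on both sides, the barrier in electronic energy above the separated molecules in the gas phase comes to 14.5 kcal/mol at B3LYP-D3(BJ)/def2-SVP, 23.5 kcal/mol at B3LYP/6-31G(d) and 18.7 kcal/mol at M06-2X/def2-TZVP.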